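As drawn, the acetyl member is `C/[N+:7]([CH2-:8])=[CH:5]/[C:1](C)=O.C/[CH:9]=[CH:4]/C>>C[N:7]1[CH2:8][C@@H:4](C)[C@H:9](C)[C@H:5]1[C:1](C)=O`. The reactant `C/[N+:7]([CH2-:8])=[CH:5]/[C:1](C)=O` carries a methyl group on N7, a methylene end at C8 and an acetyl group on C5, whose carbonyl carbon is C1. The alkene `C/[CH:9]=[CH:4]/C` carries one methyl group on C9 and one on C4. The ethyl member starts from `CC/[CH:5]=[N+:7](/C)[CH2-:8]` and meets the same alkene. The group on C5 is the one change between the two reactions: acetyl in one, ethyl in the other.

Two bonds form, C5-C9 and C8-C4, and C9-C4 and C5-N7 each drop to a single bond. The product, `CC[C@@H:5]1[C@@H:9](C)[C@H:4](C)[CH2:8][N:7]1C` in the ethyl member, is a ring of five atoms: N7, C8, C4, C9 and C5. The varied group therefore stands directly on an atom that gains a bond, while C8 lies on the other side of N7. What does the exchange do to the barrier? Does it touch the bond at C5 alone, or the bond at C8 as well?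

For the energies in this discussion, unless something else is named, barriers are counted from the separated molecules and given in electronic energy, in the gas phase, at ωB97M-V/def2-TZVP//B3LYP-D3(BJ)/def2-SVP. Going from the acetyl member to the ethyl member lowers the barrier in electronic energy above the separated molecules at ωB97M-V/def2-TZVP//B3LYP-D3(BJ)/def2-SVP in the gas phase by 3.1 kcal/mol, from 8.1 kcal/mol to 5.0 kcal/mol. For comparison, the barrier in electronic energy above the separated molecules at B3LYP-D3(BJ)/def2-SVP in the gas phase for the acetyl member, 3.9 kcal/mol, is higher than that for the ethyl member, 1.3 kcal/mol.

The two transition states can now be taken bond by bond. For the quantities used from here on, the charges are IAO charges and the bond orders are of Wiberg's kind, in the IAO basis, at B3LYP-D3(BJ)/def2-SVP. As to the place of each saddle point on its path, the transition state is early in both members.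

The group stands on C5. The bond to ask about is C5-C9, and with it the charge on C4, the alkene carbon that meets C8. Here the two members are about the same in the share of its change in bond order that C5-C9 has made and the charge on C4, all at the transition state.

How far has the other new bond come, at the end of the reactant that carries no such group? In the calculation, the share of its change in bond order that C8-C4 has made at the transition state of the acetyl member, 38%, is larger than that at the transition state of the ethyl member, 26%. Within the ethyl member, at the transition state of the ethyl member, C8-C4 and C5-C9 are about equally far along.

The charges on three of the reacting carbons stand side by side. At the carbon that carries the group, the charge on C5 at the transition state of the acetyl member, -0.18 e, is more negative than that at the transition state of the ethyl member, -0.12 e. At the methylene end, the charge on C8 at the transition state of the ethyl member, -0.31 e, is more negative than that at the transition state of the acetyl member, -0.20 e. On the alkene, the charge on C9 at the transition state of the ethyl member, -0.16 e, is more negative than that at the transition state of the acetyl member, -0.13 e.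

Where does the step end? The reaction energy in electronic energy between the separate, relaxed molecules of the two sides at ωB97M-V/def2-TZVP//B3LYP-D3(BJ)/def2-SVP in the gas phase for the ethyl member, -70.2 kcal/mol, is lower than that for the acetyl member, -56.7 kcal/mol.

Does the progress of C8-C4 at the transition state go along with the barrier in this pair?

In this pair the lower barrier in electronic energy above the separated molecules at ωB97M-V/def2-TZVP//B3LYP-D3(BJ)/def2-SVP in the gas phase goes with the smaller share of its change in bond order that C8-C4 has made at the transition state.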